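`C[C:4](O)([C:1]#N)[C:8](O)=[O:7]`

The atoms in which the bonds change are C1, C4, C8 and O7, and at the saddle point these reacting atoms form a ring of four. In the reactant `C[C:4](O)([C:1]#N)[C:8](O)=[O:7]` the carbon C4 carries a methyl group, a hydroxyl group, the cyano group through C1, and the carboxyl carbon C8, whose carbonyl oxygen is O7. In the product `C/[C:4](O)=[C:8](/O)[O:7][C:1]#N` the cyano carbon C1 is bonded to O7. Reading one structure against the other gives the changes: C4-C1 breaks, C1-O7 forms, C4-C8 rises to a double bond, and C8-O7 drops to a single bond. The cyano group thus passes from carbon to oxygen across the carboxyl carbon, and a carboxylic acid becomes an alkene that bears two hydroxyl groups and a cyanate oxygen.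

The saddle point and the minima on both sides of it were optimised at B3LYP-D3(BJ)/def2-SVP; all further energies are single points on those structures. Two questions are open. How high is the climb to a ring of four reacting atoms, and how far does the answer differ from one level to another? On the convention for what comes next: unless something else is named, an energy here is an electronic energy at B3LYP-D3(BJ)/def2-SVP in the gas phase, and a barrier is counted from the minimum at the reactant end of the path. For the climb itself, the geometry's own level yields a barrier of 88.4 kcal/mol in electronic energy above the minimum at the reactant end of the path at B3LYP-D3(BJ)/def2-SVP in the gas phase. The product end of the path is described by a reaction energy in electronic energy between the minima at the two ends of the path at B3LYP-D3(BJ)/def2-SVP in the gas phase that comes to 40.4 kcal/mol.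

With the dispersion term left out, the single points give a barrier of 87.9 kcal/mol in electronic energy above the minimum at the reactant end of the path at B3LYP/def2-SVP//B3LYP-D3(BJ)/def2-SVP in the gas phase. As for the shift, set against B3LYP-D3(BJ)/def2-SVP, B3LYP/def2-SVP//B3LYP-D3(BJ)/def2-SVP moves the barrier, counted from the minimum at the reactant end of the path, by 0.5 kcal/mol, which counts as about the same, both in electronic energy in the gas phase. For the two ends of the path this level has a reaction energy in electronic energy between the minima at the two ends of the path at B3LYP/def2-SVP//B3LYP-D3(BJ)/def2-SVP in the gas phase that comes to 39.7 kcal/mol.

Next comes another functional with another basis set, where the calculation finds a barrier of 90.9 kcal/mol in electronic energy above the minimum at the reactant end of the path at M06-2X/def2-TZVP//B3LYP-D3(BJ)/def2-SVP in the gas phase. Set against B3LYP-D3(BJ)/def2-SVP, M06-2X/def2-TZVP//B3LYP-D3(BJ)/def2-SVP raises the barrier, counted from the minimum at the reactant end of the path, by 2.5 kcal/mol, both in electronic energy in the gas phase. Between the two minima the same single points leave a reaction energy in electronic energy between the minima at the two ends of the path at M06-2X/def2-TZVP//B3LYP-D3(BJ)/def2-SVP in the gas phase that comes to 39.0 kcal/mol.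

The remaining level keeps that basis set and changes the functional once again; for it the computed result is a barrier of 90.8 kcal/mol in electronic energy above the minimum at the reactant end of the path at ωB97M-V/def2-TZVP//B3LYP-D3(BJ)/def2-SVP in the gas phase. Its value for the two ends of the path is a reaction energy in electronic energy between the minima at the two ends of the path at ωB97M-V/def2-TZVP//B3LYP-D3(BJ)/def2-SVP in the gas phase that comes to 42.4 kcal/mol. Set against B3LYP-D3(BJ)/def2-SVP, ωB97M-V/def2-TZVP//B3LYP-D3(BJ)/def2-SVP raises the barrier, counted from the minimum at the reactant end of the path, by 2.4 kcal/mol, both in electronic energy in the gas phase.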